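`O=c1o[cH:4][c:3](-c2ccccc2)[cH:8][cH:7]1.CO[C:5]#[CH:2]`

Start with what sits on the atoms that will react. In the pyrone ring, C4 stands next to the ring oxygen and next to C3, which carries the phenyl group. C7 stands next to the ring carbonyl carbon, and C8 lies between C7 and C3. On the alkyne, C5 carries the methoxy group and C2 carries a hydrogen. The step as drawn is `O=c1o[cH:4][c:3](-c2ccccc2)[cH:8][cH:7]1.CO[C:5]#[CH:2]>>CO[C:5]1=[CH:2][C@@H:7]2C(=O)O[C@H:4]1[C:3](c1ccccc1)=[CH:8]2`.

The step drawn here, read from left to right, is a Diels-Alder reaction of a 2-pyrone with an alkyne.

Two bonds form, C7-C2 and C4-C5, and C8-C3 rises to a double bond in the drawn product, while C2-C5 drops from a triple to a double bond and C3-C4 and C7-C8 drop to single bonds. The ring oxygen and the carbonyl stay on as a bridge.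

From the structures one would expect the ring carbonyl to draw density out of the pyrone, and one would expect the methoxy group to push density onto C2. The forecaster reasoned that the contact between C2 and C7 would be the stronger one. It thought the pair C4 and C5 would be the weaker contact, mistaking both atoms for the electron-rich ends of their fragments, when they are the electron-poor ends. The forecaster expected C7-C2 to run ahead of C4-C5, with both closing through a single transition state and no intermediate. The forecaster judged that the cost of bending the alkyne and giving up the ring's conjugation would be only partly repaid by the match of the partners. The forecaster pictured long forming bonds and a partly bent alkyne beside a much changed diene, and it concluded that the transition state would be central.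

What follows is electronic energy at B3LYP-D3(BJ)/def2-SVP in the gas phase wherever nothing else is named, with each barrier counted from the complex of the two partners, and bond orders are Wiberg bond orders in the IAO basis.

Look at the pairs C7 and C2, C4 and C5: 4% into the stretch of the path in which the bonds change, the electronic energy at B3LYP-D3(BJ)/def2-SVP in the gas phase stands at 15.5 kcal/mol above the complex of the two partners; C7-C2 is 2.68 Å long (bond order 0.05), C4-C5 is 2.52 Å long (0.07).

Where does the transition state lie? The transition state comes at 36% of the stretch of the path in which the bonds change. The blind forecast that the transition state would be central does not hold: judged by how far the bond changes have come at the transition state, 31% on average (under 40% early, over 60% late), the transition state is early; the per cent of the stretch says where it lies on the way, which is another measure.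

For the climb, the calculation gives a barrier of 26.7 kcal/mol in electronic energy above the complex of the two partners at ωB97M-V/def2-TZVP//B3LYP-D3(BJ)/def2-SVP in the gas phase. Beside it stands a barrier of 24.4 kcal/mol in electronic energy above the complex of the two partners at B3LYP-D3(BJ)/def2-SVP in the gas phase. The blind forecast of 23.0 kcal/mol for the barrier in electronic energy above the complex of the two partners at B3LYP-D3(BJ)/def2-SVP in the gas phase came out 1.4 kcal/mol too low, which counts as a hit.

How many stages does the path run in? The blind forecast that the path would run in one stage holds: the path runs in one stage.

Do C7-C2 and C4-C5 change together or one after the other? The forecast that C7-C2 would change before C4-C5 along the path has the numbers leaning against it: they put C4-C5 ahead, though not by enough on every measure for a firm call.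

Back to the pairs C7 and C2, C4 and C5: 98% into the stretch of the path in which the bonds change, the electronic energy at B3LYP-D3(BJ)/def2-SVP in the gas phase stands at 24.9 kcal/mol below the complex of the two partners; C7-C2 is 1.72 Å long (bond order 0.90), C4-C5 is 1.54 Å long (0.94). At 98% of that stretch the path is not yet at its end: the energy there lies 15.3 kcal/mol above the minimum at the product end of the path. The step has a reaction energy of -40.2 kcal/mol in electronic energy between the minima at the two ends of the path at B3LYP-D3(BJ)/def2-SVP in the gas phase.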